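`COC(=O)[N+:6](=[O:8])[O-:5].[CH:7]#[CH:4]`

The ring of atoms in which the bonds change has five members at the saddle point: N6, O8, C7, C4 and O5. The step joins `COC(=O)[N+:6](=[O:8])[O-:5]` and `[CH:7]#[CH:4]` into `COC(=O)[N:6]1[O:8][CH:7]=[CH:4][O:5]1`. In the first reactant, N6 carries the methoxycarbonyl group and a formal positive charge. O8 is drawn with a double bond to N6, and O5 with a single bond and a formal negative charge. C7 and C4 are the two carbons of the triple bond in the second reactant. Two bonds form, O8-C7 and O5-C4. N6-O8 drops to a single bond. C7-C4, triple in the reactant, is double in the product. The drawn product has a five-membered ring, and N6 is bonded to both of its oxygens.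

The saddle point and the minima on both sides were optimised at B3LYP-D3(BJ)/def2-SVP. Every other level named here is a single point on those geometries. What barrier does each level give for this one saddle point? What reaction energy goes with it? And how far does each single-point barrier lie from the barrier at the level of the optimisation?

Barriers are counted from the separated molecules; unless something else is named they are given in electronic energy, in the gas phase, at B3LYP-D3(BJ)/def2-SVP. The calculation assigns the step a barrier in electronic energy above the separated molecules at B3LYP-D3(BJ)/def2-SVP in the gas phase that comes to 19.9 kcal/mol. The first single point gives a barrier in electronic energy above the separated molecules at M06-2X/6-31G(d)//B3LYP-D3(BJ)/def2-SVP in the gas phase that comes to 21.1 kcal/mol. The second, on the same structures, returns a barrier in electronic energy above the separated molecules at M06-2X/def2-TZVP//B3LYP-D3(BJ)/def2-SVP in the gas phase that comes to 26.0 kcal/mol. The third yields a barrier in electronic energy above the separated molecules at ωB97X-D/6-311+G(d,p)//B3LYP-D3(BJ)/def2-SVP in the gas phase that comes to 26.9 kcal/mol.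

Now the reaction energies, in the same sequence. The optimisation itself comes with a -29.1 kcal/mol reaction energy in electronic energy between the separate, relaxed molecules of the two sides at B3LYP-D3(BJ)/def2-SVP in the gas phase. Next stands a -38.9 kcal/mol reaction energy in electronic energy between the separate, relaxed molecules of the two sides at M06-2X/6-31G(d)//B3LYP-D3(BJ)/def2-SVP in the gas phase. The series continues with a -32.4 kcal/mol reaction energy in electronic energy between the separate, relaxed molecules of the two sides at M06-2X/def2-TZVP//B3LYP-D3(BJ)/def2-SVP in the gas phase. It closes with a -26.9 kcal/mol reaction energy in electronic energy between the separate, relaxed molecules of the two sides at ωB97X-D/6-311+G(d,p)//B3LYP-D3(BJ)/def2-SVP in the gas phase.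

What remains is the distance between each single-point barrier and the barrier of the optimisation, taken once more in the same sequence. Going from B3LYP-D3(BJ)/def2-SVP to M06-2X/6-31G(d)//B3LYP-D3(BJ)/def2-SVP, in electronic energy in the gas phase, raises the barrier, counted from the separated molecules, by 1.2 kcal/mol. In the same terms, going from B3LYP-D3(BJ)/def2-SVP to M06-2X/def2-TZVP//B3LYP-D3(BJ)/def2-SVP, in electronic energy in the gas phase, raises the barrier, counted from the separated molecules, by 6.2 kcal/mol. Finally, going from B3LYP-D3(BJ)/def2-SVP to ωB97X-D/6-311+G(d,p)//B3LYP-D3(BJ)/def2-SVP, in electronic energy in the gas phase, raises the barrier, counted from the separated molecules, by 7.0 kcal/mol.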